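What happens to the barrier of this step when it is stated in a second kind of energy, and what margin do I keep for a further step?

The bonds change in a ring of six reacting atoms at the saddle point of `O[CH:9]=[O:3].C=C(C)[CH:6]([OH:5])[CH3:8]>>C=C(C)[CH:6]=[O:5].O[CH:9]([OH:3])[CH3:8]`. The steps of one class all share one pattern of changing bonds between the same elements; in this step a carbon-carbon bond forms, a hydrogen-oxygen bond forms, a carbon-carbon bond breaks, a hydrogen-oxygen bond breaks, a carbon-oxygen single bond becomes a double bond and a carbon-oxygen double bond becomes a single bond; the members are steps that start from two molecules, taken from a public data set and computed anew. Of a structure only the changing bonds, and which of them have an atom in common, decide on membership; 10 non-hydrogen atoms is the largest member's size.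

That ring holds C9, O3, H5, O5, C6 and C8, in this order. One molecule is formic acid, in which C9 bears a hydrogen and a hydroxyl group and is double-bonded to O3. The other is a secondary allylic alcohol: C6 bears a hydrogen, the hydroxyl oxygen O5 with its H5, the methyl carbon C8 and an isopropenyl group. H5-O5 breaks and O3-H5 forms, which hands H5 from the alcohol oxygen to the carbonyl oxygen of the acid. C8-C6 breaks and C9-C8 forms, which takes the methyl group from C6 to C9. C6-O5 rises to a double bond and C9-O3 drops to a single bond. C6 now bears O5 as the aldehyde oxygen of methacrolein, beside its hydrogen and the isopropenyl group. C9 now bears the methyl group, a hydrogen and two hydroxyl groups, in the hydrate of acetaldehyde.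

B3LYP-D3(BJ)/def2-SVP for energies, geometries and harmonic frequencies alike, ideal gases at 298.15 K and 1 atm each; in this class two molecules meet at the saddle point, and barriers count from the separated molecules. A Gibbs free energy of activation adds to the electronic barrier the changes in zero-point energy, thermal enthalpy and, times minus the temperature, entropy. +8.2 kcal/mol: that is the correction of this step, whose barrier is 63.6 kcal/mol in electronic energy and 71.8 kcal/mol in free energy. Taken alone the entropy term amounts to +11.3 kcal/mol; joining two freely moving molecules into one unit at the saddle point trades translation and rotation for vibration. 109 of this class's steps give a median correction of +10.8 kcal/mol; their middle four fifths span +9.4 kcal/mol to +12.7 kcal/mol; the step told here lies under that range. A margin of 1.9 kcal/mol around the electronic barrier plus 10.8 kcal/mol took in at least four in five of these steps: keep it for a further step. Applied here the rule yields 74.4 kcal/mol, the calculation 71.8 kcal/mol; that leaves 2.6 kcal/mol, which is outside the margin. With the geometries unchanged, a better level, ωB97M-V/def2-TZVP, gives this step an electronic barrier of 75.1 kcal/mol.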